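A: Read the drawing, `COC/[C:3](=[C:1](\C)[CH-:10][N+:5]#[C:9]C)[CH3:2]>>COC[C:3](/[C:1](C)=[CH:10]\[N:5]=[CH:9]\C)=[CH2:2]`. On the left, C3 carries the methyl carbon C2, which holds H2, and a methoxymethyl group, and C3 is double-bonded to C1. C1 carries a methyl group and C10. C10 bears the formal negative charge and is bonded to the positive nitrogen N5, which is triple-bonded to C9, and C9 carries a methyl group.

B: What is the step called?

A: The step drawn here, read from left to right, is a [1,6] shift of hydrogen from a methyl group, cis to the dipole on the far carbon of the vinyl group, to the nitrile carbon of a C-vinyl nitrile ylide, giving a 2-azatriene.

B: Which bonds have to change?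

A: H2 moves from C2 to C9, so H2-C2 breaks and H2-C9 forms. C2-C3 rises to a double bond, C3-C1 drops to a single bond, C1-C10 rises to a double bond and N5-C9 drops to a double bond.

B: How long are the two bonds to H2 at the saddle point?

A: The optimised structure has 1.47 Å for H2-C9 and 1.28 Å for H2-C2 at the transition state. Beside them stand an H2-C2 distance of 1.11 Å at the reactant end of the path and an H2-C9 distance of 1.11 Å at the product end of the path.

B: Which of the two has come further in bond order?

A: Here the charges are IAO charges and the bond orders are of Wiberg's kind, in the IAO basis, at B3LYP-D3(BJ)/def2-SVP. The saddle point has a bond order of 0.36 for H2-C9 at the transition state and a bond order of 0.57 for H2-C2. H2-C9 has covered 38% of the way to its product bond order, and H2-C2 has covered 40% of the way to its product bond order. H2-C2 and H2-C9 are about equally far along at the transition state.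

B: Where does that place it between reactant and product?

A: The two forming and breaking bonds have made 39% of their change in bond order on average at the transition state, and the saddle point is early.

B: And the carbon chain?

A: The same structure has a bond order of 1.24 for C2-C3 at the transition state and a bond order of 1.30 for C1-C10, and the bond between them stands at a bond order of 1.47 for C3-C1.

B: What charge does the moving hydrogen carry, and what happens at its destination?

A: H2 has a charge of 0.13 e on H2 at the reactant end of the path and a charge of 0.12 e on H2 at the transition state. For C9 the calculation has a charge of -0.04 e on C9 at the reactant end of the path and a charge of 0.03 e on C9 at the transition state.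

B: Does the path pause anywhere on the way?

A: The path has a single stage.

B: How high is the climb?

A: Throughout, energies are given in electronic energy at ωB97M-V/def2-TZVP//B3LYP-D3(BJ)/def2-SVP in the gas phase and a barrier is counted from the minimum at the reactant end of the path, unless something else is named. The calculation gives a 12.2 kcal/mol barrier in electronic energy above the minimum at the reactant end of the path at ωB97M-V/def2-TZVP//B3LYP-D3(BJ)/def2-SVP in the gas phase.

B: And where does the step end?

A: It ends in `C=C(COC)/C(C)=C\N=C\C`, with a reaction energy of -26.8 kcal/mol in electronic energy between the minima at the two ends of the path at ωB97M-V/def2-TZVP//B3LYP-D3(BJ)/def2-SVP in the gas phase.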